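How far along its path does the saddle point of this step lie, and does the step go with the others of its class?

Start with the drawing, `N#C[C:8]1=[C:7](C#N)[C@H:1]2[CH:3]=[CH:5][C@@H:9]1[CH2:2][CH2:10]2>>N#C[c:8]1[c:7](C#N)[cH:1][cH:3][cH:5][cH:9]1.[CH2:2]=[CH2:10]`, and with what sits on and next to the reacting atoms. C1 and C9 carry one hydrogen each, and C2 and C10 are methylene carbons with two hydrogens each and no other group. C7 stands next to C1 and C8 stands next to C9, and each of those two carbons bears a cyano group. The other neighbours of the same two atoms are C3, bonded to C1, and C5, bonded to C9, and these bear one hydrogen each.

As drawn, from left to right, this step is a retro-Diels-Alder loss of an alkene from a bicyclooctadiene to an arene.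

Now walk through the reactant atom by atom. Three links join C1 to C9. One runs through C7 and C8, which are joined by a double bond and hold the two cyano groups. One runs through C3 and C5, also joined by a double bond and holding only hydrogens. The third runs through C10 and C2, joined by a single bond. Two bonds break in this step: C1-C10 and C9-C2. The third link leaves as a molecule of its own, ethene, and C2-C10 rises to a double bond.

Follow C1 through the change. It starts with bonds to C7, C3, C10 and a hydrogen, and in the product it keeps C7, C3 and its hydrogen. C9 starts with bonds to C8, C5, C2 and a hydrogen, and in the product it keeps C8, C5 and its hydrogen. The six carbons C1, C3, C5, C9, C8 and C7 form a six-membered ring in the reactant, and the same six form the benzene ring of the product. C1-C7, C1-C3, C8-C9 and C9-C5 gain double-bond character, and C7-C8 and C5-C3, drawn double in the reactant, become bonds of the arene. The two cyano groups stay on C7 and C8, on neighbouring ring carbons. One molecule goes in and two come out: the arene and ethene.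

A bond's progress is the share made of its change in Wiberg bond order from end to end of the path; the energies, electronic, in the gas phase, at B3LYP-D3(BJ)/def2-SVP, count from the minimum at the reactant end of the path.

The step has a barrier of 30.2 kcal/mol and a reaction energy of -1.5 kcal/mol.

The saddle point has C1-C10 at 2.12 Å (bond order 0.46) and C9-C2 at 2.12 Å (bond order 0.46).

On the mean the two breaking bonds have come 52% of their way at the saddle point; the 125 steps of its class computed alike show a median of 51%, eight of ten between 49% and 53%: this step lies at the upper edge of that span, within a point of its end.

Cut in two at their median reaction energy, -4.9 kcal/mol, these steps part so: the more downhill half has its saddle points at a median of 50%, the other half at 52%: in this class the bonds have come less far at the saddle points of the more downhill steps; this step is of the less downhill half.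

Its class beside two others computed alike, in the order of their median reaction energies; each gives that median and the median of how far the bonds have come at the saddle points: a [2+2] cycloaddition of a ketene with an alkyne to a cyclobutenone, 54 steps: -40.7 kcal/mol, 36%; a 6 pi electrocyclic ring closure, 176 steps: -22.7 kcal/mol, 40%; this step's class, 125 steps: -4.9 kcal/mol, 51%.

Within 2 points of the median of this step's class: there lie eight of ten or more of its steps, and so much a next step of the class has to allow for; less far the more downhill that next step is. On the same geometries the more reliable ωB97M-V/def2-TZVP gives this step a barrier of 36.2 kcal/mol and a reaction energy of +2.1 kcal/mol. Whether the step is uphill or downhill therefore depends on the level. At ωB97M-V/def2-TZVP the median reaction energy for this step's class would be about 0 kcal/mol in place of -4.9 kcal/mol.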